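In `C/[N+:1]([CH2-:7])=[CH:2]/C#N.CC(C)(C)[CH:5]=[CH2:3]>>CC(C)(C)[C@H:5]1[CH2:7][N:1](C)[C@@H:2](C#N)[CH2:3]1` two new bonds have to be made, C2-C3 and C7-C5, and C3-C5 drops to a single bond. Every carbon and nitrogen atom of the two partners ends up in one product, so this is an addition with nothing split off. The partner on the left is an azomethine ylide. Its three-atom unit runs from C7, a methylene end with a formal negative charge, through N1, which carries a methyl group and a formal positive charge, to C2, a carbon with one hydrogen and the cyano group. N1 is drawn with a double bond to C2 and a single bond to C7. The partner on the right is an alkene with a tert-butyl group on C5, and C3 is its methylene end. The two ends of the three-atom unit, C7 and C2, each take one alkene carbon, and the labels say which: the cyano-bearing C2 joins the methylene end C3, and the methylene end C7 joins the tert-butyl-bearing C5. Reading round the product gives N1, C2, C3, C5, C7 and back to N1, a five-membered ring, which is a pyrrolidine. The methyl group stays on N1, the cyano group on C2 and the tert-butyl group on C5, so C3 stands between the two substituted ring carbons, and C7 is a ring methylene next to N1. In the product N1 is a neutral amine with three single bonds, and no atom bears a formal charge. C2 and C5 are the two stereocentres as drawn. The saddle point of this step has the exo shape.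

Energies are electronic, at B3LYP-D3(BJ)/def2-SVP; the barrier is counted from the complex of the two partners; each number in a solvent rests on single points at the gas-phase geometries and is set against the gas phase; 0.5 kcal/mol or less counts as about the same. The calculation finds a barrier of 7.5 kcal/mol in the gas phase for this step. Acetonitrile raises the barrier by 1.2 kcal/mol in the conductor-like model and raises it by 0.9 kcal/mol in SMD. Toluene raises the barrier by 0.6 kcal/mol in the conductor-like model and raises it by 0.4 kcal/mol in SMD: the second counts as about the same as in the gas phase. In the conductor-like model the barrier comes out 0.6 kcal/mol higher in acetonitrile than in toluene. By charge is meant the IAO charge. The labelled atoms are N1, C2 and C7 of the ylide and C3 and C5 of the alkene; at them C2-C3 and C7-C5 form and C3-C5 drops to a single bond. Signs aside, the labelled atoms bear 0.18 e less charge at the transition state than at the reactant end of the path. Of every 100 steps computed alike whose labelled atoms bear over 0.10 e less charge, signs aside, at the transition state, acetonitrile in the conductor-like model lowers the barrier in 31, leaves it about the same in 36 and raises it in 33: this step is one of the 33 with the higher barrier; in SMD acetonitrile raises this step's barrier.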